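We begin with what the forecaster has in front of it: the drawn structures, the bonds that change, the level, the medium and the question, and not one number from the calculation. Let us put the same drawing on the board: `C[C:2]([CH:6]=[C:7](N)N)=[C:4](C)C>>C[C:2]1=[CH:6][C:7](N)(N)[C:4]1(C)C`. Reading along the chain, C4 carries two methyl groups, C2 carries one methyl group, C6 carries one hydrogen and C7 carries two amino groups. As drawn, the double bonds are C2-C4 and C6-C7, with C2-C6 as the single bond between them. The new bond C7-C4 forms, and C2, C6, C7 and C4 make up a ring of four atoms as drawn. C2-C6 rises to a double bond, while C7-C6 and C2-C4 each drop to a single bond.

The forecaster reasoned that a cyclobutene should lie above an open conjugated diene. It expected the barrier of the unsubstituted diene to serve as the yardstick. The forecaster thought the two amino groups on C7 would ease the twisted transition state. The forecaster argued that the methyl groups should help the ring to close as well. It judged that the barrier would land somewhat below the parent value. The forecaster concluded that an uphill closure should have a transition state resembling the product, and that this transition state should be late. It expected C7-C4 to be formed in good part yet still long at that point, with the amino groups keeping it stretched.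

Now we leave the drawing and ask for energies. What follows is electronic energy at M06-2X/def2-TZVP on geometries from B3LYP-D3(BJ)/def2-SVP in the gas phase wherever nothing else is named, with each barrier counted from the minimum at the reactant end of the path. The balance of the closure comes first: the calculation finds a 14.4 kcal/mol reaction energy in electronic energy between the minima at the two ends of the path at M06-2X/def2-TZVP//B3LYP-D3(BJ)/def2-SVP in the gas phase. Now the climb itself: keeping the structures of the saddle point and of the minima on both sides as B3LYP-D3(BJ)/def2-SVP gave them, the barrier in electronic energy above the minimum at the reactant end of the path in the gas phase is 42.7 kcal/mol at B3LYP-D3(BJ)/def2-SVP, 44.6 kcal/mol at ωB97M-V/def2-TZVP and 46.3 kcal/mol at M06-2X/def2-TZVP. The blind forecast of 35.0 kcal/mol for the barrier in electronic energy above the minimum at the reactant end of the path at M06-2X/def2-TZVP//B3LYP-D3(BJ)/def2-SVP in the gas phase lies 11.3 kcal/mol under the calculated value.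

Next we turn to the geometry of the ring bond. In the calculation we meet C7-C4 at 1.62 Å at the product end of the path. Set beside it on our board stands C7-C4 at 2.21 Å at the transition state. The forecast of 2.15 Å for C7-C4 is 0.06 Å shorter than the calculated value and counts as a hit.

For the electrons we need a common measure: the charges are IAO charges and the bond orders are of Wiberg's kind, in the IAO basis, at B3LYP-D3(BJ)/def2-SVP. We take the two atoms that are joining. For C7 the calculation shows 0.23 e on C7 at the reactant end of the path and 0.24 e on C7 at the transition state. Its partner has -0.02 e on C4 at the reactant end of the path and -0.06 e on C4 at the transition state. Now the bonds themselves. The bond being made carries a bond order of 0.42 for C7-C4, and C7-C4 has covered 45% of the way to its product bond order. The other three bonds of the chain stand at a bond order of 1.16 for C7-C6, a bond order of 1.59 for C2-C6 and a bond order of 1.24 for C2-C4. Along the path the bonds change in one stage. How far along the path does the saddle point sit? The blind forecast that the transition state would be late does not hold: the saddle point is central.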